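The first thought on seeing `COC[CH2:9][OH:6].COC(=O)C[N:3]=[CH2:2]>>COC[CH:9]=[O:6].COC(=O)C[NH:3][CH3:2]` goes to the atoms that must move. As drawn, from left to right, this step is an uncatalysed transfer of two hydrogens from an alcohol to an imine. In other terms of the drawing, partner A is `COC[CH2:9][OH:6]`, which bears H9, O6, H6 and C9, and partner B is `[CH2:2]=[N:3]CC(=O)OC`, which bears C2 and N3. C9 carries both O6 and H9, O6 carries H6, and C2 is joined to N3 by a double bond. H9-C2 and H6-N3 form, and H9-C9 and O6-H6 break. C9-O6 rises to a double bond, and C2-N3 drops to a single bond.

From these structures alone, the forecaster pictured one cyclic transition state with no catalyst present. H9 should travel to C2 as a hydride-like hydrogen, and H6 should travel to N3 as a proton. The forecaster reasoned that the barrier would come from a hydrogen moving between two carbons while the ring aligned both hydrogens. The forecaster expected the entropic cost of bringing two molecules together to add to that barrier. The forecaster thought the hydride-like transfer would be the dominant event. H9 should sit roughly midway between C9 and C2, a little closer to C2. H6 should be only partly transferred, with O6-H6 stretched but not broken. The forecaster reasoned that the new carbon-oxygen double bond of the aldehyde would make the step exergonic. The forecaster judged that an exergonic step would have a central transition state.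

The calculation starts from the same atoms and from the saddle point that joins the two sides. For the energies, what follows is free energy (low modes after Grimme, 1 atm) at PBE0-D3(BJ)/def2-SVP on geometries from B3LYP-D3(BJ)/def2-SVP in the gas phase, with each barrier counted from the separated molecules, wherever nothing else is named. The overall balance of the step comes to a reaction energy of -9.8 kcal/mol between the separate, relaxed molecules of the two sides, in free energy (low modes after Grimme, 1 atm) at PBE0-D3(BJ)/def2-SVP//B3LYP-D3(BJ)/def2-SVP in the gas phase. The saddle point carries a single imaginary frequency of 1123i cm-1, and along the path the bonds change in one stage.

The electronic balance at that saddle point comes next, with the cost of reshaping each molecule set apart from the attraction between them. The 59.3 kcal/mol of electronic energy to distort partner A, the 8.4 kcal/mol of electronic energy to distort partner B and the electronic interaction energy of -50.8 kcal/mol between them add up to the barrier of 16.9 kcal/mol in electronic energy above the separated molecules at B3LYP-D3(BJ)/def2-SVP in the gas phase. The electronic distortion energy of partner A at B3LYP-D3(BJ)/def2-SVP in the gas phase, 59.3 kcal/mol, is larger than that of partner B, 8.4 kcal/mol. The frontier orbitals of the separated molecules offer one further comparison. The gap from the HOMO of partner B to the LUMO of partner A at B3LYP-D3(BJ)/def2-SVP, 8.3 eV, is larger than the gap from the HOMO of partner A to the LUMO of partner B at B3LYP-D3(BJ)/def2-SVP, 6.2 eV.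

The climb in free energy can now be taken up. Keeping the structures of the saddle point and of the minima on both sides as B3LYP-D3(BJ)/def2-SVP gave them, the barrier in free energy (low modes after Grimme, 1 atm) above the separated molecules in the gas phase is 28.7 kcal/mol at B3LYP-D3(BJ)/def2-SVP, 38.6 kcal/mol at B3LYP/6-31G(d), 36.6 kcal/mol at M06-2X/6-31G(d), 38.8 kcal/mol at ωB97X-D/def2-TZVP and 27.6 kcal/mol at PBE0-D3(BJ)/def2-SVP. The blind forecast of 32.0 kcal/mol for the barrier in free energy (low modes after Grimme, 1 atm) above the separated molecules at PBE0-D3(BJ)/def2-SVP//B3LYP-D3(BJ)/def2-SVP in the gas phase was 4.4 kcal/mol too high.

Geometry is the next question, beginning with the carbon of the imine. The optimised path has H9-C2 measuring 1.11 Å at the product end of the path and H9-C2 measuring 1.52 Å at the transition state. The forecast of 1.40 Å for H9-C2 was 0.12 Å too short. At the hydroxyl group, the path has O6-H6 measuring 0.98 Å at the reactant end of the path and O6-H6 measuring 1.34 Å at the transition state. The forecast of 1.18 Å for O6-H6 was 0.16 Å too short. The two remaining bonds of the transfer stand at H9-C9 measuring 1.25 Å and H6-N3 measuring 1.17 Å. The forecast that H9 would sit a little closer to C2 does not hold: it sits closer to C9.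

Lengths alone leave open how far each bond has come, and bond orders address that. The bond orders are of Wiberg's kind, in the IAO basis and the charges are IAO charges, at B3LYP-D3(BJ)/def2-SVP. The saddle point has a net charge of -0.01 e on partner A at the transition state and a net charge of 0.01 e on partner B at the transition state. The bond order of H6-N3 at the transition state, 0.57, is larger than that of H9-C2, 0.32, and the bond order of H9-C9 at the transition state, 0.60, is larger than that of O6-H6, 0.32. The two heavy-atom bonds of the drawing show C9-O6 with a bond order of 1.26 at the transition state and C2-N3 with a bond order of 1.45. On the carbon side, H9-C2 stands at 34% of its change in bond order and H9-C9 stands at 36% of its change in bond order. On the oxygen and nitrogen side, H6-N3 stands at 60% of its change in bond order and O6-H6 stands at 60% of its change in bond order. At the transition state, H9-C2 is less advanced than O6-H6. Across the step, the four forming and breaking bonds have made 48% of their change in bond order on average at the transition state. The blind forecast that the transition state would be central holds: the saddle point is central.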